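Look at the two molecules before anything else. The diene `Cl/[CH:9]=[CH:1]/[CH:2]=[CH2:6]` carries a chlorine atom on C9, at one end of its four-carbon chain, while the other end, C6, is a plain methylene. The alkene partner `O=C(C(F)(F)F)[CH:5]=[CH2:8]` has a ketone group on C5, and that ketone bears a trifluoromethyl group; C8 is an unsubstituted methylene end.

Which bonds must change? Read them off the product `O=C(C(F)(F)F)[C@H:5]1[C@@H:9](Cl)[CH:1]=[CH:2][CH2:6][CH2:8]1`. C6-C8 forms and C9-C5 forms, so a cyclohexene closes with the chlorine and the acyl group on neighbouring carbons. C2-C1 rises to a double bond. C6-C2 drops to a single bond, C1-C9 drops to a single bond, and C8-C5 drops to a single bond.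

What does the saddle point look like? The reacting atoms form a ring of six atoms there, the diene is s-cis, and the approach is endo. The saddle point and the minima on both sides were optimised at B3LYP-D3(BJ)/def2-SVP; each of the other levels is a single point on those structures.

Now you have two open questions. How high is the barrier at each level? How far does each number stand from that of the geometry's own level?

A convention comes before any energy: unless something else is named, an energy here is an electronic energy at B3LYP-D3(BJ)/def2-SVP in the gas phase, and a barrier is counted from the separated molecules.

For the geometry's own level the calculation finds a 4.6 kcal/mol barrier in electronic energy above the separated molecules at B3LYP-D3(BJ)/def2-SVP in the gas phase. Changing only the basis set yields a 4.9 kcal/mol barrier in electronic energy above the separated molecules at B3LYP-D3(BJ)/6-31G(d)//B3LYP-D3(BJ)/def2-SVP in the gas phase. What about the next level? It gives an 11.3 kcal/mol barrier in electronic energy above the separated molecules at M06-2X/def2-TZVP//B3LYP-D3(BJ)/def2-SVP in the gas phase. The remaining level returns a 9.6 kcal/mol barrier in electronic energy above the separated molecules at ωB97X-D/def2-SVP//B3LYP-D3(BJ)/def2-SVP in the gas phase.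

Now the shifts, in the same order of levels. Going from B3LYP-D3(BJ)/def2-SVP to B3LYP-D3(BJ)/6-31G(d)//B3LYP-D3(BJ)/def2-SVP, in electronic energy in the gas phase, moves the barrier, counted from the separated molecules, by 0.2 kcal/mol, which counts as about the same. Going from B3LYP-D3(BJ)/def2-SVP to M06-2X/def2-TZVP//B3LYP-D3(BJ)/def2-SVP, in electronic energy in the gas phase, raises the barrier, counted from the separated molecules, by 6.7 kcal/mol. Going from B3LYP-D3(BJ)/def2-SVP to ωB97X-D/def2-SVP//B3LYP-D3(BJ)/def2-SVP, in electronic energy in the gas phase, raises the barrier, counted from the separated molecules, by 4.9 kcal/mol.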